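`CC(=O)[CH:4]=[N+:5]=[N-:8].CO[C:6](C)=[CH2:3]`

Let us start with the ring in which the bonds change: at the saddle point the reacting atoms C4, N5, N8, C3 and C6 form a ring of five atoms, with the acetyl carbonyl group s-cis to the C4-N5 bond. We draw the two molecules side by side. One is `CC(=O)[CH:4]=[N+:5]=[N-:8]`, where C4 carries the acetyl group and is joined to N5, which in turn is joined to the terminal N8. The other is `CO[C:6](C)=[CH2:3]`, where C6 carries a methoxy group and a methyl group and C3 is a methylene end. The product is `CO[C@:6]1(C)[C@H:4](C(C)=O)[N:5]=[N:8][CH2:3]1`.

Reading the drawings, two bonds form: C4-C6 forms, and N8-C3 forms. C4-N5 drops to a single bond, and C6-C3 drops to a single bond as well. In the product C6 holds four different neighbours, and C4 next to it keeps its hydrogen and its acetyl group.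

Now we need an energy, and with it a convention. For everything that we write on the board from here on, the level is B3LYP-D3(BJ)/def2-SVP in the gas phase and the energies are given in electronic energy, unless something else is named; a barrier is counted from the separated molecules. The saddle point and the minima on both sides are optimised there; every other level that we name is a single point on those geometries.

How high is the climb at the geometry's own level? The calculation gives a barrier of 20.4 kcal/mol in electronic energy above the separated molecules at B3LYP-D3(BJ)/def2-SVP in the gas phase.

What does each of the other levels say of this same saddle point? We take them one name after another. With the dispersion term left out we get a barrier of 30.2 kcal/mol in electronic energy above the separated molecules at B3LYP/def2-SVP//B3LYP-D3(BJ)/def2-SVP in the gas phase. With the other basis set we find a barrier of 18.4 kcal/mol in electronic energy above the separated molecules at B3LYP-D3(BJ)/6-31G(d)//B3LYP-D3(BJ)/def2-SVP in the gas phase. Next on the board stands a barrier of 20.2 kcal/mol in electronic energy above the separated molecules at PBE0-D3(BJ)/def2-SVP//B3LYP-D3(BJ)/def2-SVP in the gas phase. After that we write a barrier of 24.1 kcal/mol in electronic energy above the separated molecules at ωB97X-D/def2-SVP//B3LYP-D3(BJ)/def2-SVP in the gas phase. The row closes with a barrier of 24.8 kcal/mol in electronic energy above the separated molecules at M06-2X/6-311+G(d,p)//B3LYP-D3(BJ)/def2-SVP in the gas phase.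

And where does the product lie? At the geometry's own level the step has a -18.7 kcal/mol reaction energy in electronic energy between the separate, relaxed molecules of the two sides at B3LYP-D3(BJ)/def2-SVP in the gas phase. We leave the other reaction energies aside today.

Which way, and how far, does each level stand from the geometry's own? We keep the order of the names. As for the dispersion term, at B3LYP-D3(BJ)/def2-SVP, in electronic energy, the D3(BJ) dispersion term lowers the barrier, counted from the separated molecules, by 9.8 kcal/mol. Set against B3LYP-D3(BJ)/def2-SVP, B3LYP-D3(BJ)/6-31G(d)//B3LYP-D3(BJ)/def2-SVP lowers the barrier, counted from the separated molecules, by 2.0 kcal/mol, both in electronic energy in the gas phase. Set against B3LYP-D3(BJ)/def2-SVP, PBE0-D3(BJ)/def2-SVP//B3LYP-D3(BJ)/def2-SVP moves the barrier, counted from the separated molecules, by 0.3 kcal/mol, which counts as about the same, both in electronic energy in the gas phase. Set against B3LYP-D3(BJ)/def2-SVP, ωB97X-D/def2-SVP//B3LYP-D3(BJ)/def2-SVP raises the barrier, counted from the separated molecules, by 3.6 kcal/mol, both in electronic energy in the gas phase. Set against B3LYP-D3(BJ)/def2-SVP, M06-2X/6-311+G(d,p)//B3LYP-D3(BJ)/def2-SVP raises the barrier, counted from the separated molecules, by 4.4 kcal/mol, both in electronic energy in the gas phase.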